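One bond has to form and one has to break in `F[B-:8](F)([CH2:5][CH:3]=[CH2:1])[N+:2](C1CCCC1)=[CH2:6]>>F[B:8](F)[N:2](C1CCCC1)[CH2:6][CH2:1][CH:3]=[CH2:5]`: C1-C6 is the new bond, and C5-B8 is lost. As drawn, from left to right, this step is a transfer of the allyl group from boron to the imine carbon within the adduct of an allylborane with an imine, over a ring of six, giving an aminoborane. The drawing shows what stands around these two bonds. B8 carries two fluorine atoms and the formal negative charge, N2 carries the cyclopentyl ring and the formal positive charge, and C6 is a methylene end doubly bonded to N2. C5, C3 and C1 make up the allyl group, with C5 on boron and C1 at its free end. In the product the formal charges are gone: C3-C5 rises to a double bond, C1-C3 drops to a single bond, and N2-C6 drops to a single bond.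

How far apart are C1 and C6 at the saddle point, and how much has C5-B8 stretched there? Does an intermediate lie on the way? How high is the climb, and where does the step end?

The calculation locates a saddle point with a single imaginary frequency of 362i cm-1, and the ring of six reacting atoms there is a chair. The optimised structure has lengths of 2.10 Å for C1-C6 and 1.82 Å for C5-B8 at the transition state. The scale comes from the ends of the path, with a C1-C6 distance of 1.55 Å at the product end of the path and a C5-B8 distance of 1.64 Å at the reactant end of the path. Which bond carries the motion in the imaginary mode? C1-C6 makes up 75% of the stretching of the two forming and breaking bonds in the imaginary mode, and C5-B8 makes up 25% of the stretching of the two forming and breaking bonds in the imaginary mode.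

How far has each bond come? As a convention for this question, charges are IAO charges and bond orders are Wiberg bond orders in the IAO basis, at B3LYP-D3(BJ)/def2-SVP. C1-C6 stands at 42% of its change in bond order at the transition state, and C5-B8 stands at 31% of its change in bond order. The two forming and breaking bonds have made 37% of their change in bond order on average, with a synchronicity of 0.84 at the transition state. Along the allyl group the saddle point has a C3-C5 bond order of 1.31 at the transition state and a C1-C3 bond order of 1.47. On the nitrogen side of the ring it has an N2-C6 bond order of 1.41 and a B8-N2 bond order of 0.86. The saddle point is early, and the path runs in one stage.

What happens to the charge at the two ends of the new bond? At the allyl end the calculation has C1 with a charge of -0.34 e at the reactant end of the path and C1 with a charge of -0.31 e at the transition state. At the imine end stand C6 with a charge of -0.06 e at the reactant end of the path and C6 with a charge of -0.10 e at the transition state.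

Now the energies: what follows is electronic energy at ωB97M-V/def2-TZVP on geometries from B3LYP-D3(BJ)/def2-SVP in the gas phase, with each barrier counted from the minimum at the reactant end of the path, wherever nothing else is named. The step has a barrier that comes to 10.0 kcal/mol in electronic energy above the minimum at the reactant end of the path at ωB97M-V/def2-TZVP//B3LYP-D3(BJ)/def2-SVP in the gas phase. It ends with a reaction energy that comes to -23.4 kcal/mol in electronic energy between the minima at the two ends of the path at ωB97M-V/def2-TZVP//B3LYP-D3(BJ)/def2-SVP in the gas phase.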